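Let us start with what is drawn on the board: `[CH:4]#[N+:7][CH2-:8]` and `C[C:9]#[C:1]c1cccnc1`. In the smaller molecule, C4 carries one hydrogen and is tied to N7, which bears the formal positive charge. Beyond N7 sits C8, a methylene end with the formal negative charge. In the other molecule, C9 and C1 are joined by a triple bond. C9 bears the methyl group and C1 bears the pyridyl ring.

Each partner offers two reacting ends, and there are two ways to pair them. Path 1 pairs C4 with C9 and C8 with C1: `[CH:4]#[N+:7][CH2-:8].C[C:9]#[C:1]c1cccnc1>>C[C:9]1=[C:1](c2cccnc2)[CH2:8][N:7]=[CH:4]1`. Its new bonds are C4-C9 and C8-C1. Path 2 crosses the pairing: `[CH:4]#[N+:7][CH2-:8].C[C:9]#[C:1]c1cccnc1>>C[C:9]1=[C:1](c2cccnc2)[CH:4]=[N:7][CH2:8]1`. Its new bonds are C4-C1 and C8-C9. Two bonds form on each path, and each product carries a ring of five atoms. In `C[C:9]1=[C:1](c2cccnc2)[CH2:8][N:7]=[CH:4]1` the methylene carbon C8 stands on C1, next to the pyridyl ring, and C4 stands on C9, next to the methyl group. In `C[C:9]1=[C:1](c2cccnc2)[CH:4]=[N:7][CH2:8]1` C4 stands on C1 and C8 stands on C9. In both products N7 is doubly bonded to C4, and C9 is doubly bonded to C1.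

Before any number goes up, we take the forecaster's reasoning from the structures alone. The forecaster reasoned that the carbanion end C8 would seek the more electrophilic alkyne carbon, a premise that is probably mistaken, since the more nucleophilic end of a simple nitrile ylide is usually the nitrile carbon, here C4. The forecaster reasoned that the pyridyl ring would pull the low unoccupied orbital toward the alkyne, with its larger coefficient on C9. The forecaster expected that a bond from C8 to C9 would leave the growing negative charge on C1, and it reasoned that the pyridyl ring would spread that charge. The forecaster thought that the slender C4 end would sit beside the ring on C1 more easily than the bent C8 end. The forecaster expected that path 2 would have the lower barrier. The forecaster reasoned that both ends of the dipole were small and that the alkyne lacked a strongly polarizing group, and it judged that the gap between the paths would be clear but limited.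

Energies are given in electronic energy at ωB97M-V/def2-TZVP//B3LYP-D3(BJ)/def2-SVP in the gas phase, unless something else is named, and a barrier is counted from the separated molecules. The blind forecast that path 2 would have the lower barrier does not hold: the barrier in electronic energy above the separated molecules at ωB97M-V/def2-TZVP//B3LYP-D3(BJ)/def2-SVP in the gas phase on path 2, 11.7 kcal/mol, is higher than that on path 1, 10.5 kcal/mol. As for the size of the gap, the blind forecast of 2.5 kcal/mol for the gap by which path 2 would lie below the other, both barriers taken in electronic energy above the separated molecules at ωB97M-V/def2-TZVP//B3LYP-D3(BJ)/def2-SVP in the gas phase, came out 3.7 kcal/mol too large.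

Now we follow each path to its transition state, starting with path 1. By bond order is meant the Wiberg bond order in the IAO basis, at B3LYP-D3(BJ)/def2-SVP. C4-C9 at the transition state of path 1, 2.34 Å, is shorter than C8-C1, 2.53 Å. How far have those two bonds come? C4-C9 has covered 23% of the way to its product bond order at the transition state of path 1, and C8-C1 has covered 18% of the way to its product bond order. C4-C9 and C8-C1 are about equally far along at the transition state of path 1.

We put the same questions to path 2. C4-C1 at the transition state of path 2, 2.50 Å, is longer than C8-C9, 2.38 Å. C4-C1 has covered 17% of the way to its product bond order at the transition state of path 2, and C8-C9 has covered 23% of the way to its product bond order.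

With both structures on the board, path 1 is favoured over path 2, of the paths computed, and the barrier in electronic energy above the separated molecules at ωB97M-V/def2-TZVP//B3LYP-D3(BJ)/def2-SVP in the gas phase of path 1 lies 1.2 kcal/mol below that of path 2. Where do the two transition states stand along their paths? The transition state is early in both paths.

Next we look at the far side of the fork, the two products drawn above. The reaction energy in electronic energy between the separate, relaxed molecules of the two sides at ωB97M-V/def2-TZVP//B3LYP-D3(BJ)/def2-SVP in the gas phase on path 2, -93.1 kcal/mol, and that on path 1, -93.0 kcal/mol, are about the same.

One more pair of barriers goes on the board. The barrier in electronic energy above the separated molecules at B3LYP-D3(BJ)/def2-SVP in the gas phase on path 1, 7.7 kcal/mol, is lower than that on path 2, 9.3 kcal/mol.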